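The question is what number counts as the barrier of the step in which `C[N-][N+]#Cc1ccc(F)cc1` and `C=C(C#N)C#N` join to give `CN1N=C(c2ccc(F)cc2)CC1(C#N)C#N`. In `C[N-:6][N+:7]#[C:2]c1ccc(F)cc1`, N6 carries a methyl group and the formal negative charge, its neighbour N7 carries the formal positive charge, and C2, triply bonded to N7, carries the fluorophenyl group. In `N#C[C:3](C#N)=[CH2:1]`, C1 is a bare methylene end, and C3, doubly bonded to it, carries two cyano groups. Two bonds form, C2-C1 and N6-C3, and C1-C3 drops to a single bond. The bond C2-N7 is drawn triple in the reactant and double in the product. The product has a five-membered ring of N6, N7, C2, C1 and C3, with the methyl group on N6, the fluorophenyl group on C2 and both cyano groups on C3. At the transition state the reacting atoms form a ring of five atoms.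

Three things are open. Where does the saddle point lie relative to the separated molecules? What does each level of theory give for the same geometries? How far does each level move the number away from the level of the geometry itself?

Unless something else is named, an energy here is an electronic energy at ωB97M-V/def2-TZVP on geometries from B3LYP-D3(BJ)/def2-SVP in the gas phase, and a barrier is counted from the separated molecules. For this step the calculation arrives at a barrier in electronic energy above the separated molecules at ωB97M-V/def2-TZVP//B3LYP-D3(BJ)/def2-SVP in the gas phase that comes to -5.6 kcal/mol. The same structures can be rescored at other levels, and the barrier in electronic energy above the separated molecules in the gas phase, always with the saddle point and the minima on both sides as optimised at B3LYP-D3(BJ)/def2-SVP, comes to -10.4 kcal/mol at B3LYP-D3(BJ)/def2-SVP, -5.5 kcal/mol at M06-2X/def2-TZVP, -7.6 kcal/mol at ωB97X-D/def2-SVP, -5.1 kcal/mol at ωB97X-D/def2-TZVP and -5.6 kcal/mol at ωB97M-V/def2-TZVP.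

Now the shifts, level by level. Going from B3LYP-D3(BJ)/def2-SVP to ωB97X-D/def2-SVP//B3LYP-D3(BJ)/def2-SVP, in electronic energy in the gas phase, raises the barrier, counted from the separated molecules, by 2.9 kcal/mol. Next, going from B3LYP-D3(BJ)/def2-SVP to ωB97X-D/def2-TZVP//B3LYP-D3(BJ)/def2-SVP, in electronic energy in the gas phase, raises the barrier, counted from the separated molecules, by 5.4 kcal/mol. Last, going from B3LYP-D3(BJ)/def2-SVP to M06-2X/def2-TZVP//B3LYP-D3(BJ)/def2-SVP, in electronic energy in the gas phase, raises the barrier, counted from the separated molecules, by 5.0 kcal/mol.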